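Look at the drawing before anything else. Here is the methyl member as a reaction: `C[C:4]([CH:1]=[CH2:7])=[CH2:5].C/[N:3]=[CH:2]/C1CC1>>C[C:4]1=[CH:1][CH2:7][C@H:2](C2CC2)[N:3](C)[CH2:5]1`. Its diene is `[CH2:7]=[CH:1][C:4](=[CH2:5])C` and its partner is the imine `C/[N:3]=[CH:2]/C1CC1`. In the trifluoromethyl member the imine stays and the diene becomes `[CH2:7]=[CH:1][C:4](=[CH2:5])C(F)(F)F`. What can you read off? A cyclopropyl group sits on C2 and a methyl group sits on N3. The varied group sits on C4. Does C4 gain a new bond? It does not, but it stands next to C5, a methylene end that bonds to N3. C7, the other methylene end, bonds to C2. So two bonds form, C5-N3 and C7-C2, and a six-membered ring closes.

What should that one change do? The forecaster reasoned that C2 was the electrophilic end of the imine and that N3 was its nucleophilic end. A methyl group was thought to concentrate reactive density on C5, and the forecaster judged that to be a mismatch with an arriving nitrogen. A trifluoromethyl group should put acceptor character on C5, and that would be the favoured pairing for N3. The forecaster expected the trifluoromethyl member to have the lower barrier, and it guessed the size of the gap as well.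

Energies are given in electronic energy at ωB97M-V/def2-TZVP//B3LYP-D3(BJ)/def2-SVP in the gas phase and a barrier is counted from the separated molecules, unless something else is named. The members are compared by their endo transition states, and the exo ones are left out. On the direction of the effect, the blind forecast that the trifluoromethyl member would have the lower barrier holds: the barrier in electronic energy above the separated molecules at ωB97M-V/def2-TZVP//B3LYP-D3(BJ)/def2-SVP in the gas phase for the methyl member, 30.0 kcal/mol, is higher than that for the trifluoromethyl member, 21.1 kcal/mol. And the size of the gap? The blind forecast of 3.0 kcal/mol for the gap by which the trifluoromethyl member would lie below the other, both barriers taken in electronic energy above the separated molecules at ωB97M-V/def2-TZVP//B3LYP-D3(BJ)/def2-SVP in the gas phase, came out 5.9 kcal/mol too small. Walk from the methyl member to the trifluoromethyl member and the barrier in electronic energy above the separated molecules at ωB97M-V/def2-TZVP//B3LYP-D3(BJ)/def2-SVP in the gas phase of the trifluoromethyl member lies 8.9 kcal/mol below that of the methyl member.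

Now open each transition state. Which bond do you take up to begin with? The group stands on C4, and C5 is its neighbour. The bond to ask about is C5-N3. A word on the numbers: the bond orders are of Wiberg's kind, in the IAO basis, at B3LYP-D3(BJ)/def2-SVP. How far has C5-N3 come? The share of its change in bond order that C5-N3 has made at the transition state of the trifluoromethyl member, 63%, is larger than that at the transition state of the methyl member, 44%. How long is it? C5-N3 at the transition state of the methyl member, 2.04 Å, is longer than that bond at the transition state of the trifluoromethyl member, 1.73 Å. Then take C7-C2, the bond from the other methylene end to the carbon bearing the cyclopropyl group. How far has that one come, and how long is it? The share of its change in bond order that C7-C2 has made at the transition state of the trifluoromethyl member, 12%, is smaller than that at the transition state of the methyl member, 37%, and C7-C2 at the transition state of the trifluoromethyl member, 2.90 Å, is longer than that bond at the transition state of the methyl member, 2.22 Å. Set the two bonds of one member side by side: at the transition state of the trifluoromethyl member, C5-N3 is further along than C7-C2. Where does each transition state stand on the path? The transition state of the methyl member is central, and the transition state of the trifluoromethyl member is early. And where does each step end, once the ring is closed? The reaction energy in electronic energy between the separate, relaxed molecules of the two sides at ωB97M-V/def2-TZVP//B3LYP-D3(BJ)/def2-SVP in the gas phase for the methyl member, -33.0 kcal/mol, is higher than that for the trifluoromethyl member, -36.1 kcal/mol.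

Does the C5-N3 distance go along with the barrier in this pair?

In this pair the lower barrier in electronic energy above the separated molecules at ωB97M-V/def2-TZVP//B3LYP-D3(BJ)/def2-SVP in the gas phase goes with the shorter C5-N3 distance at the transition state.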